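I start with what the two paths share. The same two molecules go in: the nitrone `CC/[CH:3]=[N+:7](/C)[O-:9]` and the terminal alkyne `N#CC[C:6]#[CH:2]`. In the nitrone, C3 carries an ethyl group and is double-bonded to N7, and N7 carries a methyl group and O9. In the alkyne, C2 is the bare end and keeps its hydrogen. C6 is the substituted carbon, and it carries the cyanomethyl group. Either way, C3 and O9 each take one alkyne carbon, two bonds form, and a five-membered ring closes. C3-N7 drops to a single bond. The triple bond between C2 and C6 drops to a double bond. N7 stays bonded to O9 in both products.

Now the fork, and I name each path by the atom that C6 meets. Take the substituted carbon at carbon path: `CC/[CH:3]=[N+:7](/C)[O-:9].N#CC[C:6]#[CH:2]>>CC[C@H:3]1[N:7](C)[O:9][CH:2]=[C:6]1CC#N`. Here C3-C6 forms and O9-C2 forms. The cyanomethyl group ends up on the ring carbon bonded to C3. Next, the substituted carbon at oxygen path: `CC/[CH:3]=[N+:7](/C)[O-:9].N#CC[C:6]#[CH:2]>>CC[C@@H:3]1[N:7](C)[O:9][C:6](CC#N)=[CH:2]1`. Here C3-C2 forms and O9-C6 forms. The cyanomethyl group ends up on the ring carbon bonded to O9. Same atoms, opposite pairing. Which pairing comes to the smaller barrier, and by how much? What separates the two transition states?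

I walk the substituted carbon at carbon path to its transition state. The reacting atoms form a ring of five atoms there: C3, N7, O9, C2 and C6. The optimised structure has 2.24 Å for C3-C6 and 2.07 Å for O9-C2 at the transition state of the substituted carbon at carbon path. I need one term fixed before I go on: by bond order is meant the Wiberg bond order in the IAO basis, at B3LYP-D3(BJ)/def2-SVP. How far have the new bonds come? On average the two forming bonds stand at 31% of their change in bond order at the transition state of the substituted carbon at carbon path.

Now the same walk on the substituted carbon at oxygen path. The five reacting atoms again form a ring, with the alkyne turned end for end. Its optimised structure has 2.20 Å for C3-C2 and 2.14 Å for O9-C6 at the transition state of the substituted carbon at oxygen path. And the bond orders there? On average the two forming bonds stand at 30% of their change in bond order.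

Both structures are in hand, and I turn to their heights from one common zero. Unless the sentence names something else, read every energy as electronic energy at ωB97M-V/def2-TZVP on geometries from B3LYP-D3(BJ)/def2-SVP in the gas phase and every barrier as measured from the separated molecules. How high is each barrier? From the substituted carbon at oxygen path to the substituted carbon at carbon path the barrier in electronic energy above the separated molecules at ωB97M-V/def2-TZVP//B3LYP-D3(BJ)/def2-SVP in the gas phase goes up by 1.6 kcal/mol, from 10.5 kcal/mol to 12.1 kcal/mol. For the fork I opened with, the substituted carbon at oxygen path is favoured over the substituted carbon at carbon path, of the paths computed.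

Next, the transition states side by side. How evenly do the two new bonds move on each path? The synchronicity at the transition state of the substituted carbon at oxygen path, 0.90, is smaller than that at the transition state of the substituted carbon at carbon path, 0.98. I look closer at the pair on the substituted carbon at carbon path. C3-C6 and O9-C2 are about equally far along at the transition state of the substituted carbon at carbon path. Where on the way to the ring does each saddle point stand? The transition state is early in both paths.

I turn to the two products. The reaction energy in electronic energy between the separate, relaxed molecules of the two sides at ωB97M-V/def2-TZVP//B3LYP-D3(BJ)/def2-SVP in the gas phase on the substituted carbon at oxygen path, -53.9 kcal/mol, is lower than that on the substituted carbon at carbon path, -51.9 kcal/mol.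

I read the two saddle points once more, with the energies from the geometry step. The barrier in electronic energy above the separated molecules at B3LYP-D3(BJ)/def2-SVP in the gas phase on the substituted carbon at carbon path, 7.4 kcal/mol, is higher than that on the substituted carbon at oxygen path, 5.9 kcal/mol.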